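Student: Which bonds have to be made and broken in `C[N+:5](=[CH2:9])[C-:7](c1ccco1)[CH:8]=[C:1](C)[CH3:10]>>C[N:5]([CH3:9])/[C:7](c1ccco1)=[CH:8]\[C:1](C)=[CH2:10]`, and how does its barrier look from two kinds of calculation?

Tutor: H10-C9 has to form and H10-C10 has to break. The step drawn here, read from left to right, is a [1,6] shift of hydrogen from a methyl group, cis to the dipole on the far carbon of the vinyl group, to the methylene end of a vinyl azomethine ylide, giving an N-methyl-1-aminodiene. The reactant carries two formal charges, plus on N5 and minus on C7. N5 also bears a methyl group, is bonded to C7 and is double-bonded to C9, a methylene carbon. C7 bears a furan ring, joined through the ring carbon next to oxygen, and is bonded to C8, a carbon with one hydrogen. C8 is double-bonded to C1, and C1 bears two methyl groups, one of which is C10, the carbon that gives up H10. In the product C9 is a methyl group holding the former H10, N5 is a neutral amine nitrogen with two methyl groups, and C10 is a methylene end. C8-C7 rises to a double bond and C10-C1 rises to a double bond, while C1-C8 and N5-C9 each drop to a single bond.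

On geometries from B3LYP-D3(BJ)/def2-SVP throughout: electronic energies in the gas phase, with barriers from the reactant at its lowest located minimum. Between M06-2X/def2-TZVP and ωB97M-V/def2-TZVP this step's barrier moves by -0.5 kcal/mol: from 10.4 kcal/mol to 9.9 kcal/mol. Computed alike, 127 steps of its class show a median move of -0.6 kcal/mol; eight of ten of those steps lie between -1.2 kcal/mol and 0.0 kcal/mol: this step lies inside that span. What carries over to a next step computed alike is the barrier at M06-2X/def2-TZVP plus the class's median, with an allowance of 0.6 kcal/mol, as an estimate of the barrier at ωB97M-V/def2-TZVP: of the steps counted, eight of ten or more bear that out. With no median added, this step's two barriers, 10.4 kcal/mol and 9.9 kcal/mol, are 0.5 kcal/mol apart; counting the median in, the sum is 9.8 kcal/mol, the distance 0.1 kcal/mol: within the allowance. This step is one of the 127 steps counted.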